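The question: for the reaction `C[C:2](C)=[N+:7]=[N-:3].[CH2:4]=[S:8]>>C[C:2]1(C)[N:7]=[N:3][CH2:4][S:8]1`, where on the path does the transition state lie, how high is the barrier, and how do the two new bonds stand along the way?

At the reactant end of the path stand the two partners, each with its bonds as drawn. The chain in the diazo compound `C[C:2](C)=[N+:7]=[N-:3]` runs from C2 through N7 to N3, and two methyl groups sit on C2. C2 is joined to N7 by a double bond, and N7 is joined to N3 by a double bond. N7 carries the formal positive charge and N3 the formal negative charge. The thiocarbonyl partner `[CH2:4]=[S:8]` has a methylene carbon, C4, joined to S8 by a double bond.

As drawn, from left to right, this step is a 1,3-dipolar cycloaddition of a diazo compound to a thiocarbonyl group.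

The drawn product `C[C:2]1(C)[N:7]=[N:3][CH2:4][S:8]1` is a five-membered ring of C2, N7, N3, C4 and S8, with both methyl groups on C2. In this ring N7 and N3 are joined by a double bond, and S8 is bonded to both C2 and C4. Two bonds form: C2-S8 and N3-C4. C2-N7 drops to a single bond, and S8-C4 drops to a single bond.

Three things are open: the place of the transition state on the path, the height of the barrier, and the positions of the atoms C2, S8, N3 and C4 along the way. Two conventions hold for all that comes next. The level is B3LYP-D3(BJ)/def2-SVP in the gas phase, the energies are given in electronic energy and a barrier is counted from the complex of the two partners, unless something else is named. By bond order is meant the Wiberg bond order in the IAO basis, by charge the IAO charge.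

The path has a single stage. Where does the transition state lie? The transition state is reached at 24% of the stretch of the path in which the bonds change. Is that early or late? Early or late is judged here by the bond orders: on average the two forming bonds have come 19% of their way at the transition state (early under 40%, late over 60%), which makes it early; the place on the way, in per cent of the stretch, is a second measure.

How high is the barrier? The computed answer is a barrier of 1.0 kcal/mol at B3LYP-D3(BJ)/def2-SVP in the gas phase, in electronic energy, above the complex of the two partners. Right beside it stands a barrier of 1.0 kcal/mol at ωB97M-V/def2-TZVP//B3LYP-D3(BJ)/def2-SVP in the gas phase, in electronic energy, above the complex of the two partners.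

Along the path the atoms to look at are C2 with S8, and N3 with C4, the two pairs that are bonded in the drawn ring. The point at 25% of the stretch of the path in which the bonds change has an electronic energy at B3LYP-D3(BJ)/def2-SVP in the gas phase of 1.0 kcal/mol above the complex of the two partners, with 2.54 Å for C2-S8 (bond order 0.26), 2.29 Å for N3-C4 (0.29).

Then the same two pairs come up again, C2 with S8 and N3 with C4, at a second point of the stretch. The point at 75% of the stretch of the path in which the bonds change has an electronic energy at B3LYP-D3(BJ)/def2-SVP in the gas phase of 14.2 kcal/mol below the complex of the two partners, with 2.21 Å for C2-S8 (bond order 0.71), 1.72 Å for N3-C4 (0.81).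

From the point at 75% of that stretch the energy has 15.9 kcal/mol yet to fall to the minimum at the product end of the path. The calculation gives a -30.1 kcal/mol reaction energy at B3LYP-D3(BJ)/def2-SVP in the gas phase, in electronic energy, between the minima at the two ends of the path. For steps of this kind the more reliable ωB97M-V/def2-TZVP puts the reaction energy about 8 kcal/mol lower than B3LYP-D3(BJ)/def2-SVP does, which would make it about -38 kcal/mol for this step.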